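`C/[N+:1]([O-:7])=[N:9]/c1ccccc1.C[C:3]#[C:4]C`

At the saddle point the reacting atoms form a ring of five: N1, O7, C4, C3 and N9. I read the partners off their drawings. In `C/[N+:1]([O-:7])=[N:9]/c1ccccc1`, N1 carries a methyl group and O7. N1 has the formal plus charge and O7 the formal minus. N1 is double-bonded to N9, and N9 carries the phenyl ring. In `C[C:3]#[C:4]C`, C3 and C4 share a triple bond, and each carries a methyl group. The product is `C[C:4]1=[C:3](C)[N:9](c2ccccc2)[N:1](C)[O:7]1`. I compare the two sides. N9-C3 forms. O7-C4 forms. N9-N1 drops to a single bond. C3-C4 ends as a double bond. The formal charges are gone from the drawing of the product.

That settles the atoms. Now the levels. The saddle point and the minima on both sides were optimised at B3LYP-D3(BJ)/def2-SVP, in gas phase. I have two further levels, ωB97X-D/def2-SVP and ωB97X-D/6-311+G(d,p), and each is a single point on those optimised structures. How high is the barrier for this step? How far does that number differ from level to level? Which way does each shift go?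

One convention comes now: energies are given in electronic energy at B3LYP-D3(BJ)/def2-SVP in the gas phase, unless something else is named, and a barrier is counted from the separated molecules. I take the shifts first. For the first single point, going from B3LYP-D3(BJ)/def2-SVP to ωB97X-D/def2-SVP//B3LYP-D3(BJ)/def2-SVP, in electronic energy in the gas phase, raises the barrier, counted from the separated molecules, by 3.7 kcal/mol. For the second single point, going from B3LYP-D3(BJ)/def2-SVP to ωB97X-D/6-311+G(d,p)//B3LYP-D3(BJ)/def2-SVP, in electronic energy in the gas phase, raises the barrier, counted from the separated molecules, by 6.2 kcal/mol.

Now I want the barriers themselves, in the same order. The calculation gives a barrier of 21.8 kcal/mol in electronic energy above the separated molecules at B3LYP-D3(BJ)/def2-SVP in the gas phase. The first single point yields a barrier of 25.5 kcal/mol in electronic energy above the separated molecules at ωB97X-D/def2-SVP//B3LYP-D3(BJ)/def2-SVP in the gas phase. The second single point yields a barrier of 28.0 kcal/mol in electronic energy above the separated molecules at ωB97X-D/6-311+G(d,p)//B3LYP-D3(BJ)/def2-SVP in the gas phase.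

One question remains. What does the whole step release or cost, from the two partners to the product? I keep the same order. The optimised minima give a reaction energy in electronic energy between the separate, relaxed molecules of the two sides at B3LYP-D3(BJ)/def2-SVP in the gas phase that comes to -31.3 kcal/mol. The first single point yields a reaction energy in electronic energy between the separate, relaxed molecules of the two sides at ωB97X-D/def2-SVP//B3LYP-D3(BJ)/def2-SVP in the gas phase that comes to -36.7 kcal/mol. The second single point yields a reaction energy in electronic energy between the separate, relaxed molecules of the two sides at ωB97X-D/6-311+G(d,p)//B3LYP-D3(BJ)/def2-SVP in the gas phase that comes to -32.1 kcal/mol.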